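I start with the drawing: `CC[N+:4](=[CH2:5])[O-:2].CO[C:9](C)=[CH2:3]>>CC[N:4]1[CH2:5][CH2:3][C@@:9](C)(OC)[O:2]1`. N4 carries an ethyl group and O2. C5, next to N4, is a bare methylene end. C9 carries a methyl group and a methoxy group. C3 is a methylene end too.

The step drawn here, read from left to right, is a 1,3-dipolar cycloaddition of a nitrone to an alkene.

Now the bonds. Two bonds form: C5-C3 and O2-C9. C5-N4 drops to a single bond. C3-C9 drops to a single bond. The product ring holds five atoms: N4, C5, C3, C9 and O2.

How high is the climb? The forecaster judged this nitrone a reactive dipole with no delocalization to lose. It reasoned that a good electronic match between the partners would keep the transition state accessible. And how far down does the step go? The forecaster reasoned that two pi bonds turning into two sigma bonds would make the step strongly exothermic. It expected the substitution at C9 to temper that somewhat.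

I need a convention before I take any number. Energies are given in electronic energy at ωB97M-V/def2-TZVP//B3LYP-D3(BJ)/def2-SVP in the gas phase and a barrier is counted from the separated molecules, unless something else is named. The climb from the two separate molecules comes first, and the calculation gives a barrier that comes to 15.1 kcal/mol in electronic energy above the separated molecules at ωB97M-V/def2-TZVP//B3LYP-D3(BJ)/def2-SVP in the gas phase. The blind forecast of 12.0 kcal/mol for the barrier in electronic energy above the separated molecules at ωB97M-V/def2-TZVP//B3LYP-D3(BJ)/def2-SVP in the gas phase was 3.1 kcal/mol too low.

That count is one choice of zero. I commit to the other one now, the minimum at the reactant end of the path. That count yields a barrier that comes to 17.0 kcal/mol in electronic energy above the complex of the two partners at ωB97M-V/def2-TZVP//B3LYP-D3(BJ)/def2-SVP in the gas phase. Counted from the complex of the two partners the barrier in electronic energy at B3LYP-D3(BJ)/def2-SVP in the gas phase is 4.4 kcal/mol higher than counted from the separated molecules. Keep basis-set superposition in mind: with a double-zeta basis, partners that sit close use each other's basis functions, so the complex and the saddle point both come out a few kcal/mol too low relative to the separated molecules.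

I leave the zeros there and keep the geometries. Only the method changes now. Side by side, the barrier in electronic energy above the separated molecules in the gas phase, always with the saddle point and the minima on both sides as optimised at B3LYP-D3(BJ)/def2-SVP, comes to 9.6 kcal/mol at B3LYP-D3(BJ)/def2-SVP, 16.7 kcal/mol at B3LYP/6-31G(d), 9.1 kcal/mol at PBE0-D3(BJ)/def2-SVP, 14.7 kcal/mol at ωB97X-D/6-311+G(d,p) and 15.1 kcal/mol at ωB97M-V/def2-TZVP. I take the changes one at a time. Going from B3LYP-D3(BJ)/def2-SVP to B3LYP/6-31G(d)//B3LYP-D3(BJ)/def2-SVP, in electronic energy in the gas phase, raises the barrier, counted from the separated molecules, by 7.1 kcal/mol. The second comparison is this one: going from B3LYP-D3(BJ)/def2-SVP to ωB97X-D/6-311+G(d,p)//B3LYP-D3(BJ)/def2-SVP, in electronic energy in the gas phase, raises the barrier, counted from the separated molecules, by 5.1 kcal/mol. I close the comparison of methods here: going from B3LYP-D3(BJ)/def2-SVP to PBE0-D3(BJ)/def2-SVP//B3LYP-D3(BJ)/def2-SVP, in electronic energy in the gas phase, moves the barrier, counted from the separated molecules, by 0.5 kcal/mol: the two values count as about the same.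

Solvent comes last. The barrier, counted from the separated molecules, rises by 2.9 kcal/mol on the way from the gas phase into a conductor-like polarizable continuum model of acetonitrile, at B3LYP-D3(BJ)/def2-SVP, in electronic energy, and the barrier, counted from the separated molecules, rises by 2.6 kcal/mol on the way from the gas phase into the SMD (solvation model based on density) continuum model of acetonitrile, at B3LYP-D3(BJ)/def2-SVP, in electronic energy. I switch solvent. The barrier, counted from the separated molecules, rises by 1.6 kcal/mol on the way from the gas phase into a conductor-like polarizable continuum model of toluene, at B3LYP-D3(BJ)/def2-SVP, in electronic energy, and the barrier, counted from the separated molecules, rises by 1.6 kcal/mol on the way from the gas phase into the SMD (solvation model based on density) continuum model of toluene, at B3LYP-D3(BJ)/def2-SVP, in electronic energy.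

Where does the step lead?

The step has a reaction energy of -37.3 kcal/mol in electronic energy between the separate, relaxed molecules of the two sides at ωB97M-V/def2-TZVP//B3LYP-D3(BJ)/def2-SVP in the gas phase. The blind forecast of -30.0 kcal/mol for the reaction energy in electronic energy between the separate, relaxed molecules of the two sides at ωB97M-V/def2-TZVP//B3LYP-D3(BJ)/def2-SVP in the gas phase was 7.3 kcal/mol too high. The path has a reaction energy of -34.2 kcal/mol in electronic energy between the minima at the two ends of the path at ωB97M-V/def2-TZVP//B3LYP-D3(BJ)/def2-SVP in the gas phase. The same path carries a reaction energy of -27.9 kcal/mol in electronic energy between the minima at the two ends of the path at B3LYP-D3(BJ)/def2-SVP in the gas phase.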